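The bonds at stake in `C1CC1[C:8]([O:3][CH2:7][CH:2]=[CH2:9])=[S:6]>>C1CC1[C:8](=[O:3])[S:6][CH2:9][CH:2]=[CH2:7]` are S6-C9, which has to be made, and O3-C7, which has to be broken. The step drawn here, read from left to right, is a concerted [3,3] rearrangement of an O-allylic thiono compound to the S-allylic thiolo compound. In the reactant, a three-membered carbon ring bears C8, and C8 holds S6 by a double bond and O3 by a single bond. O3 carries an allyl group: C7 is its methylene carbon, joined to O3, C2 is the methine carbon, and C9 is the terminal methylene carbon, double-bonded to C2. In the same step, C8-O3 rises to a double bond, S6-C8 drops to a single bond, C7-C2 rises to a double bond and C2-C9 drops to a single bond. New in the product are the carbonyl group at C8, the allyl group on S6 through C9, and the terminal methylene carbon C7. On geometries from B3LYP-D3(BJ)/def2-SVP throughout: electronic energies in the gas phase, with barriers from the reactant at its lowest located minimum. From B3LYP-D3(BJ)/def2-SVP to ωB97M-V/def2-TZVP this step's barrier goes from 28.0 kcal/mol to 33.3 kcal/mol: by +5.3 kcal/mol. The class's own record, 201 steps computed alike: a median move of +5.1 kcal/mol, eight of ten from +4.1 kcal/mol to +5.8 kcal/mol: this step lies inside that span. The barrier at ωB97M-V/def2-TZVP of a next step computed alike is estimated by its barrier at B3LYP-D3(BJ)/def2-SVP with the class's median added, give or take 1.0 kcal/mol: the sum lay that near in eight of ten or more of the steps counted. This step's own two misses: 5.3 kcal/mol with nothing added, 0.2 kcal/mol with the median added (33.1 kcal/mol against 33.3 kcal/mol); the second is within the allowance. This step is one of the 201 steps counted.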